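`FC(F)(F)[C@H:4]1[CH:5]=[N:2][CH2:7]1>>FC(F)(F)/[CH:4]=[CH:5]/[N:2]=[CH2:7]`

`CC(C)[C@H:4]1[CH:5]=[N:2][CH2:7]1>>CC(C)/[CH:4]=[CH:5]/[N:2]=[CH2:7]`

Each of the two reactions drawn here, read from left to right, is a four-electron ring opening of a 1-azetine.

The trifluoromethyl member and the isopropyl member share one core: each reactant is a four-membered ring of three carbon atoms and one nitrogen atom, with one carbon-nitrogen double bond in the ring. In that ring, C5 is double-bonded to N2, N2 is singly bonded to the methylene carbon C7, and C4 closes the ring through its bonds to C5 and C7. In both reactions C4-C7 breaks, the ring opens, and no new bond forms. C4-C5 rises to a double bond, N2-C7 rises to a double bond, and C5-N2 drops to a single bond. The one group that is changed stands directly on C4, an atom that loses a bond: a trifluoromethyl group in one member, an isopropyl group in the other. Each product is an open-chain azadiene with N2 at an inner position and the group on an end carbon, C4.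

The barriers are told in electronic energy, in the gas phase; gaps of 1.0 kcal/mol or less are left uncalled; the geometries come from B3LYP-D3(BJ)/def2-SVP for both levels; the two barriers have one kind of zero: the reactant at its lowest located minimum.

The trifluoromethyl member comes to a barrier of 34.3 kcal/mol at B3LYP-D3(BJ)/def2-SVP, the isopropyl member to one of 33.2 kcal/mol: the isopropyl member has the lower one, by 1.1 kcal/mol.

The trifluoromethyl member's barrier stands at 32.5 kcal/mol and the isopropyl member's at 31.6 kcal/mol at B3LYP-D3(BJ)/def2-TZVP, a gap of 0.9 kcal/mol: too close to call.

The barriers move by -1.8 kcal/mol for the trifluoromethyl member and by -1.6 kcal/mol for the isopropyl member between B3LYP-D3(BJ)/def2-SVP and B3LYP-D3(BJ)/def2-TZVP: the gap (the isopropyl member's barrier less the trifluoromethyl member's) goes from -1.1 kcal/mol to -0.9 kcal/mol and so moves by 0.2 kcal/mol.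

Taking the counted pairs of the class together, 399 pairs of 336 reactions, a gap moves by 0.3 kcal/mol in the median where a barrier moves by 1.3 kcal/mol (sizes alone), and by 1.0 kcal/mol or less in eight pairs of ten; the order that is called at B3LYP-D3(BJ)/def2-SVP, in 266 pairs, stands at B3LYP-D3(BJ)/def2-TZVP in 243, is turned round in none and is too close to call in 23; the count holds this pair too.

With a further pair of the class in view, carry the gap over from B3LYP-D3(BJ)/def2-SVP to B3LYP-D3(BJ)/def2-TZVP unchanged and allow 1.0 kcal/mol, which covers eight cases of ten; a single barrier is another matter: its median move, 1.3 kcal/mol, is at least twice the gap's, 0.3 kcal/mol; the 1.0 kcal/mol comes from the spread of the gaps' moves and holds nothing of the error of either level.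

This pair's gap moves by 0.2 kcal/mol, within the 1.0 kcal/mol that eight of ten keep; the order of the two is called at B3LYP-D3(BJ)/def2-SVP and too close to call at B3LYP-D3(BJ)/def2-TZVP.

How often such an estimate holds was counted on some computed cases of the class; for further cases it may hold less often.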